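Note to self, the step in question: `[N-:8]=[N+:7]=[O:6].CC(=O)N(C)C[C:1]#[CH:9]>>CC(=O)N(C)C[c:1]1[n:8][n:7][o:6][cH:9]1`.

At first sight the forecaster thought that the three-atom partner would be a notoriously sluggish dipole, very stable and poorly polarizable. The step drawn here, read from left to right, is a 1,3-dipolar cycloaddition of nitrous oxide to an alkyne. Partner A is `[N-:8]=[N+:7]=[O:6]`, which bears O6, N7 and N8, and partner B is `[CH:9]#[C:1]CN(C)C(C)=O`, which bears C1 and C9.

Reading the drawing: partner A is an open chain of O6, N7 and N8, and partner B has a carbon-carbon triple bond between C1 and C9. C1 carries the methylene end of the side chain, and C9 carries a hydrogen. Two bonds form, O6-C9 and N8-C1, and the drawn product is a five-membered ring of O6, N7, N8, C1 and C9, with the side chain still on C1.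

Back to the forecaster. It judged that the side chain would be neither strongly donating nor strongly withdrawing toward the triple bond. It expected little electronic assistance from that side, so the barrier should reflect the poor reactivity of the dipole. The forecaster assumed that N8 would be the more nucleophilic end of partner A, the end friendlier to carbon. It reasoned that C1 would best stabilize developing positive character through the adjacent methylene. That should make the nitrogen-carbon bond the shorter of the two forming bonds at the transition state. The oxygen end was thought to lag, with a weaker interaction and a bond to the hydrogen-bearing carbon. Both new bonds should still be long there and the ring should be far from formed, so the forecaster pictured a central transition state.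

Now the calculation. The path runs in one stage, and the saddle point has a single imaginary frequency of 485i cm-1.

How long are the two forming bonds there? On the oxygen side the optimised structure has O6-C9 at 2.12 Å at the transition state. The forecast of 2.35 Å for O6-C9 came out 0.23 Å too long. In the finished ring the same pair of atoms sits with O6-C9 at 1.33 Å at the product end of the path. On the nitrogen side the saddle point shows N8-C1 at 2.03 Å at the transition state. The forecast of 2.15 Å for N8-C1 came out 0.12 Å too long, which counts as a hit. The finished ring has N8-C1 at 1.38 Å at the product end of the path.

How far have the bonds come? For the definitions: the bond orders are of Wiberg's kind, in the IAO basis and the charges are IAO charges, at B3LYP-D3(BJ)/def2-SVP. The saddle point carries O6-C9 with a bond order of 0.30 at the transition state and N8-C1 with a bond order of 0.37. Inside the partners sit O6-N7 with a bond order of 1.43, N7-N8 with a bond order of 2.12 and C9-C1 with a bond order of 2.48. As progress, O6-C9 stands at 25% of its change in bond order, and N8-C1 stands at 30% of its change in bond order. On average the two forming bonds stand at 27% of their change in bond order, and the computed structure has a synchronicity of 0.91 at the transition state. The blind forecast that the transition state would be central does not hold: this is an early transition state.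

Next the frontier orbitals. The gap from the HOMO of partner A to the LUMO of partner B at B3LYP-D3(BJ)/def2-SVP, 9.8 eV, is larger than the gap from the HOMO of partner B to the LUMO of partner A at B3LYP-D3(BJ)/def2-SVP, 6.2 eV. As for charge flow, partner A has taken up 0.09 e of charge at the transition state, and partner B has given up 0.09 e of charge at the transition state.

What does it cost to reach the saddle point? Convention first: energies are given in electronic energy at PBE0-D3(BJ)/def2-TZVP//B3LYP-D3(BJ)/def2-SVP in the gas phase and a barrier is counted from the complex of the two partners, unless something else is named. Splitting the cost by partner, the 30.1 kcal/mol of electronic energy to distort partner A, the 8.2 kcal/mol of electronic energy to distort partner B and the electronic interaction energy of -16.1 kcal/mol between them add up to the barrier of 22.2 kcal/mol in electronic energy above the separated molecules at B3LYP-D3(BJ)/def2-SVP in the gas phase. Between the two ends of the step lies a reaction energy that comes to -45.1 kcal/mol between the minima at the two ends of the path, in electronic energy at PBE0-D3(BJ)/def2-TZVP//B3LYP-D3(BJ)/def2-SVP in the gas phase. For the climb itself the calculation gives a 27.7 kcal/mol barrier above the complex of the two partners, in electronic energy at PBE0-D3(BJ)/def2-TZVP//B3LYP-D3(BJ)/def2-SVP in the gas phase. The blind forecast of 28.0 kcal/mol for the barrier in electronic energy above the complex of the two partners at PBE0-D3(BJ)/def2-TZVP//B3LYP-D3(BJ)/def2-SVP in the gas phase came out 0.3 kcal/mol too high, which counts as a hit.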